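`C/[N:6]=[C:7](C)/[CH:5]=[C:1](/C)[O:8][C:3](=O)c1cccnc1`

What has to happen to N6-C3 and O8-C3 in `C/[N:6]=[C:7](C)/[CH:5]=[C:1](/C)[O:8][C:3](=O)c1cccnc1>>C[N:6](/[C:7](C)=[CH:5]\[C:1](C)=[O:8])[C:3](=O)c1cccnc1`? As drawn, from left to right, this step is a 1,5-shift of an acyl group from oxygen to nitrogen. N6-C3 is the new bond on the product side, and O8-C3 is gone from it.

What is the molecule on the left? The reactant, `C/[N:6]=[C:7](C)/[CH:5]=[C:1](/C)[O:8][C:3](=O)c1cccnc1`, is an enol ester and an imine in one chain. O8 links C3 to C1, a carbon of the double bond C5-C1. Next to that double bond stands C7, which is doubly bonded to N6, the imine nitrogen.

And on the right? The product, `C[C:1](=[O:8])/[CH:5]=[C:7](/C)[N:6](C)[C:3](=O)c1cccnc1`, is an amide and a ketone in one chain. C3 and N6 belong to the amide group; C1 and O8 belong to the ketone group.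

What becomes of the bonds along the chain from N6 to O8? N6-C7 drops to a single bond. C7-C5 rises to a double bond. C5-C1 drops to a single bond. C1-O8 rises to a double bond. N6 and O8 are the two ends of that chain, and C3 is bonded to O8 on the left and to N6 on the right.

What sits at the acyl carbon and at the nitrogen? C3 carries a carbonyl oxygen and a pyridine ring, attached meta to the ring nitrogen. N6 carries a methyl group. Each side is a neutral molecule with no formal charge.

The two reaction energies told here are taken between the reactant and the product, each at its lowest located minimum, as the product side's energy less the reactant side's; the class is one in which one molecule becomes another; everything here is at B3LYP-D3(BJ)/def2-SVP in the gas phase, the geometries and harmonic frequencies too; each species counts as an ideal gas at 1 atm, 298.15 K. This step's reaction energy: -10.1 kcal/mol in electronic energy, -8.7 kcal/mol in free energy; the correction is +1.4 kcal/mol. By itself the entropy term is +0.9 kcal/mol: no molecule is gained or lost, so little free motion is traded for vibration or back; zero-point energy and thermal enthalpy make up the other +0.5 kcal/mol of the correction. Over all 14,077 computed steps in which one molecule becomes another, whatever their class, none larger than 26 non-hydrogen atoms, the correction has a median of 0.0 kcal/mol, and four in five lie between -1.7 kcal/mol and +2.8 kcal/mol; for any such step of a class not counted here the electronic reaction energy stands as the estimate; margin 2.8 kcal/mol. In this one class 156 steps are counted: median correction +1.4 kcal/mol, four fifths of them between +0.5 kcal/mol and +2.4 kcal/mol; the step told here stands inside that range. The finer rule puts the reaction energy in free energy of a further step of the class at its electronic reaction energy plus 1.4 kcal/mol, margin 1.0 kcal/mol, as far as that range reaches from the median; such a margin covers the correction alone and says nothing of how accurate either reaction energy is. Here the rule by the count of molecules leaves -10.1 kcal/mol as it stands, and the calculation gives -8.7 kcal/mol: a gap of 1.4 kcal/mol, inside that rule's margin of 2.8 kcal/mol. The class's rule on this step: -10.1 kcal/mol plus 1.4 kcal/mol gives -8.7 kcal/mol, which is the computed value to the tenth; of the two the class's rule lands nearer.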